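Start with the bonds that have to be made and broken, and read them off the reaction as drawn: `[BH3-:4][NH3+:9].Fc1c(F)c(F)c([C:2](C2CC2)=[O:8])c(F)c1F>>[BH2:4][NH2:9].Fc1c(F)c(F)c([C@H:2](C2CC2)[OH:8])c(F)c1F`. As drawn, from left to right, this step is a transfer of two hydrogens from an amine borane to a carbonyl group. Which bonds form? You have H9-O8 and H4-C2. Which break? You have H9-N9 and B4-H4. Now look at the molecules. What is the amine borane here? It is a boron joined to a nitrogen: B4 carries three hydrogens, H4 among them, and a formal negative charge, while N9 carries three hydrogens, H9 among them, and a formal positive charge. And the carbonyl partner? It is a ketone: C2 is double-bonded to O8, and C2 also carries a three-membered carbon ring and a benzene ring with fluorine on each of its five free positions. Where do the two hydrogens go? H4 passes from B4 to C2, and H9 passes from N9 to O8. C2-O8 drops to a single bond, and O8 is now a hydroxyl oxygen. What do you see at C2 on the right? It has four different partners: H4, O8, the three-membered ring and the fluorinated ring, and the product is drawn as a single stereoisomer at that carbon. What is the other product? You see B4 joined to N9, each with two hydrogens, and the drawing gives neither atom a formal charge. Every barrier here is an electronic energy at B3LYP-D3(BJ)/def2-SVP; the zero of every barrier is the separated molecules; every structure stays as optimised in the gas phase; a solvent model changes the energy alone. This step has a barrier of 10.1 kcal/mol in a conductor-like polarizable continuum model of acetonitrile and one of 11.7 kcal/mol in the SMD (solvation model based on density) continuum model of acetonitrile, a shift of +1.6 kcal/mol with the change of model. Looking at all 292 counted steps of this class, eight of ten shifts lie from +1.1 kcal/mol to +1.6 kcal/mol, around a median of +1.4 kcal/mol; this step, itself counted, lies at the upper edge of that span. Should a further step of the class come up, its barrier in the conductor-like model of acetonitrile plus 1.4 kcal/mol stands for the one in the SMD model of acetonitrile, plus or minus 0.3 kcal/mol, the farthest that the span runs from its median; the margin is as wide as the shift scatters in the class and says nothing of a model's accuracy. With this step's own numbers the rule reads 10.1 kcal/mol plus 1.4 kcal/mol, or 11.5 kcal/mol; in the SMD model of acetonitrile the calculation finds 11.7 kcal/mol, a distance of 0.2 kcal/mol, inside the margin; had nothing been added, 1.6 kcal/mol would lie between the two.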